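What the forecaster could see were the structures and the bonds that change, along with the level and the medium. What it could not see was any number from the calculation. Partner A is `C=N[NH:9][NH2:1]`, which bears N1, H9, H1 and N9, and partner B is `[H]/[N:5]=[CH:3]/N`, which bears C3 and N5. H9 moves from N9 to C3, and H1 moves from N1 to N5. C3-H9 and N5-H1 form, H9-N9 and H1-N1 break, N9-N1 rises to a double bond and C3-N5 drops to a single bond. The reacting atoms form a ring of six atoms at the transition state.

How high should the barrier be? The forecaster reasoned that two hydrogens moving in one cyclic array would demand energy. It argued that the amino group on C3 would raise the acceptor orbital of the carbon-nitrogen double bond and keep the barrier from being low. It thought that the conjugated product and the ready loss of the hydrogens of partner A would temper the climb.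

How would the two transfers compare? The forecaster reasoned that the polar carbon-nitrogen double bond would make them uneven. H1 would run ahead toward the basic N5 and should be well detached from N1. H9 would lag on its way to the less basic C3, and that would leave C3-H9 long. And the look of the transition state as a whole? The forecaster concluded that it would be central.

How high is the climb in the calculation? The level is ωB97M-V/def2-TZVP//B3LYP-D3(BJ)/def2-SVP in the gas phase and the energies are given in electronic energy, unless something else is named; a barrier is counted from the separated molecules. This step comes with a barrier of 44.4 kcal/mol in electronic energy above the separated molecules at ωB97M-V/def2-TZVP//B3LYP-D3(BJ)/def2-SVP in the gas phase. The blind forecast of 30.0 kcal/mol for the barrier in electronic energy above the separated molecules at ωB97M-V/def2-TZVP//B3LYP-D3(BJ)/def2-SVP in the gas phase came out 14.4 kcal/mol too low. The step as a whole carries a reaction energy of 10.4 kcal/mol in electronic energy between the separate, relaxed molecules of the two sides at ωB97M-V/def2-TZVP//B3LYP-D3(BJ)/def2-SVP in the gas phase.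

Where do the moving hydrogens stand at the saddle point? The optimised structure has a C3-H9 distance of 1.42 Å at the transition state. The forecast of 1.42 Å for C3-H9 came out exactly right, which counts as a hit. The new bond to carbon ends as a C3-H9 distance of 1.11 Å at the product end of the path.

What of the hydrogen on N1? Its bond begins as an H1-N1 distance of 1.02 Å at the reactant end of the path and reaches an H1-N1 distance of 1.67 Å at the transition state. The forecast of 1.22 Å for H1-N1 came out 0.45 Å too short.

Which motion carries the system across the saddle point? The transition state has a single imaginary frequency of 1165i cm-1. Of the stretching of the four forming and breaking bonds in the imaginary mode, C3-H9 makes up 53%, and of the stretching of the four forming and breaking bonds in the imaginary mode, H9-N9 makes up 39%. For the other hydrogen, of the stretching of the four forming and breaking bonds in the imaginary mode, H1-N1 makes up 6%, and of the stretching of the four forming and breaking bonds in the imaginary mode, N5-H1 makes up 2%.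

Does charge pass between the partners? The charges are IAO charges and the bond orders are of Wiberg's kind, in the IAO basis, at B3LYP-D3(BJ)/def2-SVP. In the calculation, partner A has given up 0.03 e of charge at the transition state, and partner B has taken up 0.03 e of charge at the transition state.

How far has each bond come? C3-H9 stands at 40% of its change in bond order at the transition state, and H9-N9 stands at 34% of its change in bond order. On the other side of the ring, N5-H1 stands at 81% of its change in bond order, and H1-N1 stands at 82% of its change in bond order. The two bonds between heavy atoms show an N9-N1 bond order of 1.35 and a C3-N5 bond order of 1.22. On average the four forming and breaking bonds stand at 59% of their change in bond order. The blind forecast that the transition state would be central holds: this is a central transition state.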